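Which bonds have to be made and broken in this step, `C[C:5](C)([S@+:1]([CH2-:7])[c:9]1ccc([N+](=O)[O-])cc1)[CH3:6]>>O=[N+]([O-])c1cc[c:9]([S:1][CH3:7])cc1.C[C:5](C)=[CH2:6]`?

H6-C7 has to be made, and H6-C6 and C5-S1 have to be broken. As drawn, from left to right, this step is an alpha',beta elimination of a free sulfonium ylide over five centres, the ylide carbon taking the beta hydrogen, giving an alkene and a sulfide.

Take the left side atom by atom. The one reactant is `[CH2-:7][S@+:1]([c:9]1ccc([N+](=O)[O-])cc1)[C:5](C)(C)[CH3:6]`, a neutral molecule with a formal plus charge on S1 and a formal minus charge on C7. S1 is drawn as a stereocentre and carries three carbons. C7 is a methylene carbon. C9 belongs to a benzene ring with a nitro group at the ring position opposite. C5 has S1, C6 and two methyl groups as its neighbours, and it bears no hydrogen. C6 is a methyl carbon, and H6 is one of its three hydrogens. The five centres run as a chain in the reactant: C7, S1, C5, C6, H6.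

The right side holds two separate molecules, with S1 in one and C5 in the other. One is `[CH3:7][S:1][c:9]1ccc([N+](=O)[O-])cc1`, a sulfide in which S1 holds C7 and C9 and carries no formal charge. C7 is now a methyl carbon, also without a formal charge, and H6 is one of its three hydrogens. The other is `[CH2:6]=[C:5](C)C`, an alkene. C6-C5 rises to a double bond. In this alkene C5 bears two methyl groups, and C6 is a methylene end with two hydrogens.

A reaction energy is the difference between the separate, relaxed molecules of the two sides; electronic energies in the gas phase are used throughout; both levels are run on one set of geometries, from B3LYP-D3(BJ)/def2-SVP. From B3LYP-D3(BJ)/def2-SVP to ωB97M-V/def2-TZVP this step's reaction energy goes from -34.7 kcal/mol to -31.4 kcal/mol: the reaction energy shifts by +3.3 kcal/mol. Within the class, over 62 counted steps, the same change of level shifts the reaction energy by +2.9 kcal/mol in the median, by +0.6 kcal/mol to +4.4 kcal/mol in eight of ten; this step, one of those counted, lies inside that span. For a further step of this class, add 2.9 kcal/mol to the value at B3LYP-D3(BJ)/def2-SVP, and the result estimates that step's reaction energy at ωB97M-V/def2-TZVP, give or take 2.3 kcal/mol, as far as that span reaches from the median; the margin is on the shift between the two levels alone, not on how accurate either level is; a margin of more than half the median (2.3 kcal/mol on 2.9 kcal/mol) leaves the sign of the shift settled in eight cases of ten and its size open between +0.6 kcal/mol and +4.4 kcal/mol: what carries over is which way, not how far. For this step the rule yields -34.7 kcal/mol plus 2.9 kcal/mol, that is -31.8 kcal/mol, against -31.4 kcal/mol at ωB97M-V/def2-TZVP, a gap of 0.4 kcal/mol, inside the margin; if the 2.9 kcal/mol is left out, the gap comes to 3.3 kcal/mol.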